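In `N#CC[N:6]=[N+:9]=[N-:3].C[C:1]#[C:8]C=O>>C[c:1]1[n:3][n:9][n:6](CC#N)[c:8]1C=O` the bonds to be made are N6-C8 and N3-C1, and no bond has to be broken outright. The step drawn here, read from left to right, is a 1,3-dipolar cycloaddition of an azide to an alkyne.

The azide `N#CC[N:6]=[N+:9]=[N-:3]` is a chain of three nitrogen atoms. N6 carries a methylene group, and that methylene carries a cyano group. N9, in the middle of the chain, has the formal positive charge, and N3, at the open end, has the formal negative charge. The alkyne `C[C:1]#[C:8]C=O` has its triple bond between C1 and C8. C1 carries a methyl group and C8 carries a formyl group, so the two alkyne carbons differ, as do the two end atoms of the azide. The drawn structures allow two pairings of these ends. The one drawn here joins N6, the substituted nitrogen, to C8, the carbon with the formyl group, and N3, the unsubstituted nitrogen, to C1, the carbon with the methyl group. The cyano group and the formyl group stand unchanged on both sides of the arrow. N9-N3 and C8-C1 remain links between the same atoms and become bonds of the new ring.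

The product `C[c:1]1[n:3][n:9][n:6](CC#N)[c:8]1C=O` is a triazole, with a new five-membered ring of C1, N3, N9, N6 and C8. N6 now bears the methylene with its cyano group as well as its two ring bonds, and the formyl and methyl groups stand on neighbouring ring carbons.

Barriers from the separated molecules, in electronic energy, in the gas phase, on geometries optimised at B3LYP-D3(BJ)/def2-SVP. 15.1 kcal/mol at B3LYP/def2-SVP, 8.6 kcal/mol at B3LYP-D3(BJ)/def2-SVP: this step's barrier moves by -6.5 kcal/mol between the two. Over 125 steps of the class, computed alike, that change has a median of -6.6 kcal/mol; its middle eight tenths run from -8.0 kcal/mol to -5.2 kcal/mol: this step lies inside that span. In eight of ten or more of these steps the class's median, added to the barrier at B3LYP/def2-SVP, gave the barrier at B3LYP-D3(BJ)/def2-SVP to within 1.4 kcal/mol: on a next step of the class computed alike allow for that much. For this step too the sum came within the allowance: 8.5 kcal/mol, 0.1 kcal/mol from its barrier at B3LYP-D3(BJ)/def2-SVP.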